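`CC(C)/[CH:4]=[S+:8]/[O-:9].FC(F)(F)[C:3]#[CH:5]>>CC(C)[C@H:4]1[S:8][O:9][CH:5]=[C:3]1C(F)(F)F`

`COc1ccc(/[CH:4]=[S+:8]/[O-:9])cc1.FC(F)(F)[C:3]#[CH:5]>>COc1ccc([C@H:4]2[S:8][O:9][CH:5]=[C:3]2C(F)(F)F)cc1`

As drawn, from left to right, either reaction is a 1,3-dipolar cycloaddition of a sulfine (a thiocarbonyl oxide) to an alkyne.

The isopropyl member and the 4-methoxyphenyl member share one alkyne and one reacting sulfine unit. The alkyne is terminal: C3 and C5 are joined by a triple bond, C3 carries a trifluoromethyl group and C5 a hydrogen. In the sulfine, C4 carries a hydrogen and stands in a double bond to S8, and S8 bears O9; as drawn, S8 has a formal positive charge and O9 a formal negative one. Two bonds form in each reaction: C4-C3 and O9-C5. The C4-S8 double bond drops to a single bond, and the C3-C5 triple bond becomes a double bond. The one group that is changed sits on C4, an atom of a forming bond, directly at a reacting centre. In the isopropyl member it is a branched three-carbon group, joined to C4 through its central carbon. In the 4-methoxyphenyl member it is a benzene ring, joined to C4 through one ring carbon, with a methoxy group on the ring carbon opposite. Each product is a neutral ring of five atoms, running C4, S8, O9, C5, C3, with sulfur and oxygen as neighbours. C3 and C5 make up its carbon-carbon double bond, the trifluoromethyl group stays on C3, and C4 is a saturated stereocentre bearing hydrogen, the varied group, S8 and C3, drawn as one configuration.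

Either member's barrier starts from the separated molecules; two barriers that lie 1.0 kcal/mol or less apart count as too close to call; the geometries come from the gas phase for both media; the numbers compared are electronic energies at B3LYP-D3(BJ)/def2-SVP. For the isopropyl member the barrier in the gas phase is 5.0 kcal/mol, for the 4-methoxyphenyl member it is 3.9 kcal/mol: the 4-methoxyphenyl member has the lower one, by 1.1 kcal/mol. In a conductor-like polarizable continuum model of toluene, the isopropyl member has a barrier of 6.9 kcal/mol and the 4-methoxyphenyl member one of 5.6 kcal/mol: the two lie 1.3 kcal/mol apart, and the 4-methoxyphenyl member has the lower barrier. The isopropyl member's barrier moves by +1.9 kcal/mol from the gas phase to the conductor-like model of toluene, the 4-methoxyphenyl member's by +1.7 kcal/mol; the 4-methoxyphenyl member's barrier less the isopropyl member's makes a gap of -1.1 kcal/mol before the change and of -1.3 kcal/mol after, a move of 0.2 kcal/mol. Across 562 counted pairs of 457 reactions in this class, the same change of medium moves a barrier by 1.6 kcal/mol in the median and a pair's gap by 0.2 kcal/mol, sizes without sign; eight of ten gaps move by 0.5 kcal/mol or less; of the 276 pairs whose gap is called in the gas phase, the order is kept in the conductor-like model of toluene by 243, turned round by none and too close to call for 33; this pair is among those counted. Should a further pair of this class come up, the gap in the conductor-like model of toluene is estimated as the gap in the gas phase, plus or minus 0.5 kcal/mol in eight cases of ten; against a gap's 0.2 kcal/mol, a barrier's own median move is 1.6 kcal/mol: twice as much or more; how true the continuum model is lies outside these numbers. The gap of this pair moves by 0.2 kcal/mol, which lies within the 0.5 kcal/mol of eight in ten; the 4-methoxyphenyl member has the lower barrier in the gas phase and in the conductor-like model of toluene alike: the order holds.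

How often such an estimate holds was counted on some computed cases of the class; for further cases it may hold less often.

The def2-SVP basis is too small for the bonds of oxidised sulfur. B3LYP-D3(BJ)/def2-SVP puts the gas-phase barriers too low: on the same geometries ωB97M-V/def2-TZVP gives 16.2 kcal/mol for the isopropyl member and 14.0 kcal/mol for the 4-methoxyphenyl member.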